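In `CC(C)[C:5](C)=[C:3]=O.CC[CH:8]=[O:2]>>CC[C@@H:8]1[C@:5](C)(C(C)C)[C:3](=O)[O:2]1`, two bonds have to be made, C5-C8 and C3-O2, while C5-C3 drops to a single bond and C8-O2 drops to a single bond. The step drawn here, read from left to right, is a [2+2] cycloaddition of a ketene with a carbonyl compound to a beta-lactone. On the left stands the ketene `CC(C)[C:5](C)=[C:3]=O`, in which C3 also carries a terminal oxygen. C5, the other carbon of the ketene unit, bears a methyl group and an isopropyl group and has no hydrogen. The partner, `CC[CH:8]=[O:2]`, is propanal: C8 is the aldehyde carbon and bears an ethyl group and one hydrogen. On the right stands one molecule, the beta-lactone `CC[C@@H:8]1[C@:5](C)(C(C)C)[C:3](=O)[O:2]1`. Its four-membered ring consists of three carbons and one oxygen. O2, the carbonyl oxygen of propanal on the left, is the ring oxygen on the right, and C3 is the carbonyl carbon of the lactone. The neighbours of C5 in the product are C3, C8, the methyl carbon and the central carbon of the isopropyl group. C8 there carries O2, C5, the ethyl group and its hydrogen. Both C5 and C8 are stereocentres in the product, each drawn with a defined configuration. The comparison is of electronic energies in the gas phase; each reaction energy is taken between the separate, relaxed molecules of the two sides; the two levels differ in how the energy is computed, not in the structures: the geometries are those of B3LYP-D3(BJ)/def2-SVP. For this step the calculation gives a reaction energy of -33.0 kcal/mol at B3LYP-D3(BJ)/def2-SVP and of -26.6 kcal/mol at B3LYP-D3(BJ)/def2-TZVP; the shift is +6.4 kcal/mol. For this class (383 counted steps), the shift has its median at +6.3 kcal/mol; +5.4 kcal/mol to +7.4 kcal/mol holds eight of ten; this step, one of those counted, lies inside that span. For a further step of this class, its reaction energy at B3LYP-D3(BJ)/def2-SVP plus 6.3 kcal/mol stands for the one at B3LYP-D3(BJ)/def2-TZVP, give or take 1.1 kcal/mol (how far that span reaches from its median); the margin tells how well the one level can stand in for the other in this class, not how accurate either is. Applied to this step, the rule turns -33.0 kcal/mol into -26.7 kcal/mol (plus 6.3 kcal/mol); the value computed at B3LYP-D3(BJ)/def2-TZVP is -26.6 kcal/mol; the two values lie 0.1 kcal/mol apart, inside the margin. B3LYP-D3(BJ)/def2-TZVP puts this step's reaction energy too high: on the same geometries ωB97M-V/def2-TZVP gives -34.4 kcal/mol.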